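`CC#[C-:8].Cl[C:3](=[CH2:2])[CH:7]=[O:5]`

C8-C2 forms: C8, the terminal carbon of the anion `[C-]#CC`, which carries the formal negative charge, joins C2, the methylene end of `[CH2:2]=[C:3](Cl)[CH:7]=[O:5]`. Nothing breaks outright. C2-C3 drops to a single bond, C3-C7 rises to a double bond, and C7-O5 drops to a single bond, which leaves the negative charge on O5 in the drawn product `CC#[C:8][CH2:2]/[C:3](Cl)=[CH:7]\[O-:5]`. C3 keeps its chlorine.

Open points for me: how high is the saddle point of this step, and what do I mean by "the barrier" when several numbers can carry that name? Does the kind of energy move it, and by how much? What do other levels give on the same geometries?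

Conventions first: the level is ωB97M-V/def2-TZVP//B3LYP-D3(BJ)/ma-def2-SVP (with p functions on hydrogen) in a conductor-like polarizable continuum model of dimethyl sulfoxide and the energies are given in electronic energy, unless something else is named; a barrier is counted from the complex of the two partners; the geometries were optimised in that medium too.

The reference number for this step is a barrier in electronic energy above the complex of the two partners at ωB97M-V/def2-TZVP//B3LYP-D3(BJ)/ma-def2-SVP (with p functions on hydrogen) in a conductor-like polarizable continuum model of dimethyl sulfoxide that comes to 4.6 kcal/mol. Zero-point energy comes in next, with a barrier in electronic energy with zero-point energy above the complex of the two partners at ωB97M-V/def2-TZVP//B3LYP-D3(BJ)/ma-def2-SVP (with p functions on hydrogen) in a conductor-like polarizable continuum model of dimethyl sulfoxide that comes to 4.4 kcal/mol. Then enthalpy: a barrier in enthalpy above the complex of the two partners at ωB97M-V/def2-TZVP//B3LYP-D3(BJ)/ma-def2-SVP (with p functions on hydrogen) in a conductor-like polarizable continuum model of dimethyl sulfoxide that comes to 4.0 kcal/mol. Free energy in the harmonic treatment stands at a barrier in free energy (harmonic, 1 atm) above the complex of the two partners at ωB97M-V/def2-TZVP//B3LYP-D3(BJ)/ma-def2-SVP (with p functions on hydrogen) in a conductor-like polarizable continuum model of dimethyl sulfoxide that comes to 4.1 kcal/mol.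

The level of the geometry gets its own line in these notes. Going from electronic energy to free energy (harmonic, 1 atm) at B3LYP-D3(BJ)/ma-def2-SVP (with p functions on hydrogen) in a conductor-like polarizable continuum model of dimethyl sulfoxide moves the barrier, counted from the complex of the two partners, by 0.5 kcal/mol, which counts as about the same.

Reminder to self on the low modes: the treatment after Grimme places each vibration's entropy between that of a harmonic oscillator and that of a free rotor, closer to the rotor the softer the vibration, while zero-point energy and enthalpy stay harmonic. With that treatment the calculation has a barrier in free energy (low modes after Grimme, 1 atm) above the complex of the two partners at ωB97M-V/def2-TZVP//B3LYP-D3(BJ)/ma-def2-SVP (with p functions on hydrogen) in a conductor-like polarizable continuum model of dimethyl sulfoxide that comes to 4.5 kcal/mol.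

The last switch among the kinds of energy is the standard state. The harmonic case then reads as a barrier in free energy (harmonic, 1 M) above the complex of the two partners at ωB97M-V/def2-TZVP//B3LYP-D3(BJ)/ma-def2-SVP (with p functions on hydrogen) in a conductor-like polarizable continuum model of dimethyl sulfoxide that comes to 4.1 kcal/mol, and the Grimme case as a barrier in free energy (low modes after Grimme, 1 M) above the complex of the two partners at ωB97M-V/def2-TZVP//B3LYP-D3(BJ)/ma-def2-SVP (with p functions on hydrogen) in a conductor-like polarizable continuum model of dimethyl sulfoxide that comes to 4.5 kcal/mol.

Now I hold the geometries and swap the functional, with all the levels side by side in one place. On the geometries optimised at B3LYP-D3(BJ)/ma-def2-SVP (with p functions on hydrogen), the saddle point's and those of the minima on both sides, the barrier in electronic energy above the complex of the two partners in a conductor-like polarizable continuum model of dimethyl sulfoxide comes to 3.2 kcal/mol at B3LYP-D3(BJ)/ma-def2-SVP (with p functions on hydrogen), 3.3 kcal/mol at B3LYP-D3(BJ)/def2-TZVP, 4.6 kcal/mol at M06-2X/def2-TZVP, 2.7 kcal/mol at PBE0-D3(BJ)/def2-TZVP and 4.6 kcal/mol at ωB97M-V/def2-TZVP.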